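`CC(=O)O/[CH:2]=[CH:6]/[CH:9]=[CH2:4].O=C1OC[CH:7]=[CH:3]1`

Two carbon-carbon bonds have to be made here: C4-C7 forms and C2-C3 forms. No bond breaks outright. The diene is `CC(=O)O/[CH:2]=[CH:6]/[CH:9]=[CH2:4]`, which carries an acetoxy group on C2, and its partner is `O=C1OC[CH:7]=[CH:3]1`, a five-membered lactone whose ring holds the C7-C3 double bond.

What happens to the bonds in between? Within the diene, C4-C9 drops to a single bond and C6-C2 drops to a single bond, while C9-C6 rises to a double bond. In the lactone, C7-C3 drops to a single bond. The product is `CC(=O)O[C@H:2]1[CH:6]=[CH:9][CH2:4][C@@H:7]2COC(=O)[C@H:3]12`, in which a new six-membered carbon ring shares the C7-C3 edge with the lactone ring.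

What shape does the saddle point have? The reacting atoms form a ring of six atoms there, and the approach is exo. This saddle point and the minima on both sides were optimised at B3LYP-D3(BJ)/def2-SVP in the gas phase; every other level named below is a single point on those structures.

How is an energy counted in what comes next? The convention is this: unless something else is named, an energy here is an electronic energy at B3LYP-D3(BJ)/def2-SVP in the gas phase, and a barrier is counted from the separated molecules.

How much does the barrier depend on the level at which it is evaluated? The other levels are taken one by one, each set against the level of the geometries. For the other hybrid with the same basis set, in electronic energy in the gas phase, the change from B3LYP-D3(BJ)/def2-SVP to PBE0-D3(BJ)/def2-SVP//B3LYP-D3(BJ)/def2-SVP lowers the barrier, counted from the separated molecules, by 1.3 kcal/mol.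

What does the Minnesota level do? According to the single points, in electronic energy in the gas phase, the change from B3LYP-D3(BJ)/def2-SVP to M06-2X/6-31G(d)//B3LYP-D3(BJ)/def2-SVP raises the barrier, counted from the separated molecules, by 2.7 kcal/mol.

Two levels remain, which share their functional and differ in basis set. With the Pople basis, in electronic energy in the gas phase, the change from B3LYP-D3(BJ)/def2-SVP to ωB97X-D/6-311+G(d,p)//B3LYP-D3(BJ)/def2-SVP raises the barrier, counted from the separated molecules, by 7.3 kcal/mol. With the triple-zeta basis of the other family, in electronic energy in the gas phase, the change from B3LYP-D3(BJ)/def2-SVP to ωB97X-D/def2-TZVP//B3LYP-D3(BJ)/def2-SVP raises the barrier, counted from the separated molecules, by 9.3 kcal/mol.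

How high, then, is the barrier itself at each level? The geometry's own level yields a barrier of 10.5 kcal/mol in electronic energy above the separated molecules at B3LYP-D3(BJ)/def2-SVP in the gas phase. The same-basis hybrid comes out with a barrier of 9.2 kcal/mol in electronic energy above the separated molecules at PBE0-D3(BJ)/def2-SVP//B3LYP-D3(BJ)/def2-SVP in the gas phase. Next stands a barrier of 13.3 kcal/mol in electronic energy above the separated molecules at M06-2X/6-31G(d)//B3LYP-D3(BJ)/def2-SVP in the gas phase. The last functional has a barrier of 17.9 kcal/mol in electronic energy above the separated molecules at ωB97X-D/6-311+G(d,p)//B3LYP-D3(BJ)/def2-SVP in the gas phase, and with its other basis set the result is a barrier of 19.9 kcal/mol in electronic energy above the separated molecules at ωB97X-D/def2-TZVP//B3LYP-D3(BJ)/def2-SVP in the gas phase.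

And what does the ring closure release, level by level? At the level of the geometries the calculation finds a reaction energy in electronic energy between the separate, relaxed molecules of the two sides at B3LYP-D3(BJ)/def2-SVP in the gas phase that comes to -41.7 kcal/mol. The second level has a reaction energy in electronic energy between the separate, relaxed molecules of the two sides at PBE0-D3(BJ)/def2-SVP//B3LYP-D3(BJ)/def2-SVP in the gas phase that comes to -50.9 kcal/mol. The third shows a reaction energy in electronic energy between the separate, relaxed molecules of the two sides at M06-2X/6-31G(d)//B3LYP-D3(BJ)/def2-SVP in the gas phase that comes to -46.9 kcal/mol. The fourth brings a reaction energy in electronic energy between the separate, relaxed molecules of the two sides at ωB97X-D/6-311+G(d,p)//B3LYP-D3(BJ)/def2-SVP in the gas phase that comes to -44.2 kcal/mol. The list closes with a reaction energy in electronic energy between the separate, relaxed molecules of the two sides at ωB97X-D/def2-TZVP//B3LYP-D3(BJ)/def2-SVP in the gas phase that comes to -41.3 kcal/mol.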